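`C/[N+:8]([O-:2])=[CH:9]/C1CC1.c1coc(C[C:6]#[CH:3])n1`

What does exchanging the ethyl group on C9 for a cyclopropyl group do to the barrier and to the transition state of this ring-forming step?

The ring in which the bonds change holds five atoms: C9, N8 and O2 from `C/[N+:8]([O-:2])=[CH:9]/C1CC1`, and C6 and C3 from `c1coc(C[C:6]#[CH:3])n1`. The cyclopropyl member runs as `C/[N+:8]([O-:2])=[CH:9]/C1CC1.c1coc(C[C:6]#[CH:3])n1>>C[N:8]1[O:2][C:6](Cc2ncco2)=[CH:3][C@@H:9]1C1CC1`. The ethyl member starts from `CC/[CH:9]=[N+:8](/C)[O-:2]` instead and runs as `CC/[CH:9]=[N+:8](/C)[O-:2].c1coc(C[C:6]#[CH:3])n1>>CC[C@@H:9]1[N:8](C)[O:2][C:6](Cc2ncco2)=[CH:3]1`. Two bonds form, C9-C3 and O2-C6. As drawn, C9-N8 drops to a single bond and C3-C6 drops to a double bond.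

The varied group stands directly on C9, an atom that receives one of the new bonds. It is a two-carbon chain in one member and a three-membered carbon ring in the other, and everything else in the two reactions is identical. Three questions are open. Does the exchange move the barrier? How far has the new bond at C9 come in each transition state? Does the charge on C9 differ between the members?

Energies come next, and unless something else is named, an energy here is an electronic energy at ωB97M-V/def2-TZVP on geometries from B3LYP-D3(BJ)/def2-SVP in the gas phase and a barrier is counted from the separated molecules. For the barrier of the ring-forming step, going from the ethyl member to the cyclopropyl member lowers the barrier in electronic energy above the separated molecules at ωB97M-V/def2-TZVP//B3LYP-D3(BJ)/def2-SVP in the gas phase by 1.1 kcal/mol, from 12.2 kcal/mol to 11.1 kcal/mol.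

Now the two transition states, where charges are IAO charges and bond orders are Wiberg bond orders in the IAO basis, at B3LYP-D3(BJ)/def2-SVP. The bond to ask about at the outset is C9-C3, which starts at the atom carrying the group. The next is O2-C6, at the opposite side of the ring. Then come the charges on the ring atoms. In the calculation, the transition state is early in both members. Placing the two members next to each other, the two members are about the same in the share of its change in bond order that C9-C3 has made, the share of its change in bond order that O2-C6 has made, the charge on C9, the charge on O2, the charge on C3 and the charge on C6, all at the transition state.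

The step ends in a five-membered ring, `CN1OC(Cc2ncco2)=C[C@@H]1C1CC1` for the cyclopropyl member and `CC[C@H]1C=C(Cc2ncco2)ON1C` for the ethyl member. For this end point, the reaction energy in electronic energy between the separate, relaxed molecules of the two sides at ωB97M-V/def2-TZVP//B3LYP-D3(BJ)/def2-SVP in the gas phase for the ethyl member, -52.2 kcal/mol, and that for the cyclopropyl member, -52.8 kcal/mol, are about the same.

And what do the barriers look like with the method that supplied the geometries? There, the barrier in electronic energy above the separated molecules at B3LYP-D3(BJ)/def2-SVP in the gas phase for the ethyl member, 7.6 kcal/mol, is higher than that for the cyclopropyl member, 5.7 kcal/mol.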